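Start with the drawing: `F[C:6]([CH:3]=[CH2:1])=[CH2:7].c1cc(C[CH:4]=[O:8])ccn1>>F[C:6]1=[CH:3][CH2:1][O:8][C@H:4](Cc2ccncc2)[CH2:7]1`. The diene is `[CH2:1]=[CH:3][C:6](=[CH2:7])F`, with fluorine on C6, and its bromo counterpart is `[CH2:1]=[CH:3][C:6](=[CH2:7])Br`. The aldehyde `[O:8]=[CH:4]Cc1ccncc1` is the same in both members. Two bonds form, C7-C4 and C1-O8, and they close a six-membered ring with oxygen in it: `F[C:6]1=[CH:3][CH2:1][O:8][C@H:4](Cc2ccncc2)[CH2:7]1` in the fluoro case and `Br[C:6]1=[CH:3][CH2:1][O:8][C@H:4](Cc2ccncc2)[CH2:7]1` in the bromo case. C4-O8 drops to a single bond, C7-C6 and C3-C1 each drop to a single bond, and C6-C3 rises to a double bond. C6 forms neither new bond, but it stands next to C7, which does. The halogen is therefore one atom away from a forming bond, and nothing else differs between the two members.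

From the structures one would expect the halogen to act through C6 and C7. The forecaster pictured a transition state with positive character spread over C1, C3 and C6. It reasoned that a halogen on C6 would help through its lone pairs and hurt through its inductive pull. It judged fluorine the strongest lone-pair donor of the halogens, and it thought that fluorine would also enrich C7. The forecaster assumed that the inductive pull of fluorine would be largely paid in the starting diene. Bromine was thought to donate less well. The forecaster expected the fluoro member to have the lower barrier, and it guessed a size for the gap.

What follows is electronic energy at ωB97M-V/def2-TZVP on geometries from B3LYP-D3(BJ)/def2-SVP in the gas phase, with each barrier counted from the separated molecules, wherever nothing else is named. The blind forecast that the fluoro member would have the lower barrier holds: the barrier in electronic energy above the separated molecules at ωB97M-V/def2-TZVP//B3LYP-D3(BJ)/def2-SVP in the gas phase for the bromo member, 23.1 kcal/mol, is higher than that for the fluoro member, 22.0 kcal/mol. On the size of the gap, the blind forecast of 1.2 kcal/mol for the gap by which the fluoro member would lie below the other, both barriers taken in electronic energy above the separated molecules at ωB97M-V/def2-TZVP//B3LYP-D3(BJ)/def2-SVP in the gas phase, came out 0.1 kcal/mol too large, which counts as a hit. Across the pair, the barrier in electronic energy above the separated molecules at ωB97M-V/def2-TZVP//B3LYP-D3(BJ)/def2-SVP in the gas phase of the fluoro member lies 1.1 kcal/mol below that of the bromo member.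

Now the transition states. The halogen stands on C6, beside C7. The bond to look at next is C7-C4. The optimised structures have C7-C4 at 2.05 Å at the transition state of the fluoro member and C7-C4 at 2.08 Å at the transition state of the bromo member. C7 itself carries a charge at this point. For the charges that come now, charges are IAO charges and bond orders are Wiberg bond orders in the IAO basis, at B3LYP-D3(BJ)/def2-SVP. On C7, the charge on C7 at the transition state of the bromo member, -0.31 e, is more positive than that at the transition state of the fluoro member, -0.34 e.

The other new bond and the remaining reacting atoms come next. The two members are about the same in the C1-O8 distance, the charge on C1, the charge on C4 and the charge on O8, all at the transition state. As for where the saddle point sits along the path, the transition state is central in both members.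

The step ends at the closed ring. For these ring products, the reaction energy in electronic energy between the separate, relaxed molecules of the two sides at ωB97M-V/def2-TZVP//B3LYP-D3(BJ)/def2-SVP in the gas phase for the bromo member, -30.4 kcal/mol, is lower than that for the fluoro member, -29.0 kcal/mol. As a last comparison, the barrier in electronic energy above the separated molecules at B3LYP-D3(BJ)/def2-SVP in the gas phase for the bromo member, 16.9 kcal/mol, and that for the fluoro member, 15.9 kcal/mol, are about the same.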